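`O=[N+]([O-])c1ccc([C:6]#[N+:7][CH2-:8])cc1.c1csc([C:1]#[CH:4])c1>>O=[N+]([O-])c1ccc([C:6]2=[N:7][CH2:8][CH:4]=[C:1]2c2cccs2)cc1`

`O=[N+]([O-])c1ccc([C:6]#[N+:7][CH2-:8])cc1.C1CC1[C:1]#[CH:4]>>O=[N+]([O-])c1ccc([C:6]2=[N:7][CH2:8][CH:4]=[C:1]2C2CC2)cc1`

Read from left to right, both reactions drawn here are of one class: each is a 1,3-dipolar cycloaddition of a nitrile ylide to an alkyne.

One thing differs between the two structures: the group on C1 of the alkyne, a 2-thienyl group in the 2-thienyl member and a cyclopropyl group in the cyclopropyl member. The 2-thienyl group is a five-membered ring with one sulfur atom, joined to C1 through the ring carbon next to sulfur. The cyclopropyl group is a three-membered ring of carbon atoms.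

The ylide is the same molecule in both. Its reacting chain runs C6, N7, C8. C6 carries a benzene ring with a nitro group para to it and is triply bonded to N7, which has the formal plus charge. N7 is bonded to C8, a methylene end with the formal minus charge. In each alkyne, C1 is triply bonded to C4, and C4 is the terminal carbon carrying a hydrogen.

For both members, two bonds form, C6-C1 and C8-C4, and no bond breaks as drawn. C6-N7 is drawn triple in the ylide and double in the product. C1-C4 is drawn triple in the alkyne and double in the product. The varied group sits directly on C1, an atom that gains a bond.

Each product holds a five-membered ring with one nitrogen atom and no formal charges. Its ring atoms run C6, N7, C8, C4, C1. C8 is now a methylene in the ring, C4 keeps its hydrogen, and C1 carries the varied group beside the nitrophenyl-bearing C6.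

One set of geometries, from B3LYP-D3(BJ)/def2-SVP, serves both levels; the barriers are told in electronic energy, in the gas phase; no lower barrier is named where the two lie within 1.0 kcal/mol; the two barriers have one kind of zero: the separated molecules.

The barriers at M06-2X/def2-TZVP are 8.0 kcal/mol for the 2-thienyl member and 8.8 kcal/mol for the cyclopropyl member; at 0.8 kcal/mol apart the two are too close to call.

At ωB97M-V/def2-TZVP, the 2-thienyl member has a barrier of 9.4 kcal/mol and the cyclopropyl member one of 8.1 kcal/mol; the gap is 1.3 kcal/mol, and the lower barrier is the cyclopropyl member's.

The 2-thienyl member's barrier moves by +1.4 kcal/mol from M06-2X/def2-TZVP to ωB97M-V/def2-TZVP, the cyclopropyl member's by -0.7 kcal/mol; the cyclopropyl member's barrier less the 2-thienyl member's makes a gap of +0.8 kcal/mol before the change and of -1.3 kcal/mol after, a move of 2.1 kcal/mol.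

Across 173 counted pairs of 185 reactions in this class, the same change of level moves a barrier by 0.4 kcal/mol in the median and a pair's gap by 0.2 kcal/mol, sizes without sign; eight of ten gaps move by 0.3 kcal/mol or less; the order that is called at M06-2X/def2-TZVP, in 101 pairs, stands at ωB97M-V/def2-TZVP in 97, is turned round in none and is too close to call in 4; this pair is among those counted.

For a further pair of this class, take the gap at M06-2X/def2-TZVP as the estimate of the gap at ωB97M-V/def2-TZVP, usually to within 0.3 kcal/mol; against a gap's 0.2 kcal/mol, a barrier's own median move is 0.4 kcal/mol: twice as much or more; these numbers are on the change of level alone, not on how true either level is.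

With 2.1 kcal/mol, the move of this pair's gap lies beyond the 0.3 kcal/mol that eight of ten keep; too close to call at M06-2X/def2-TZVP, the pair's order is called at ωB97M-V/def2-TZVP: the cyclopropyl member has the lower barrier.

How often such an estimate holds was counted on some computed cases of the class; for further cases it may hold less often.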